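Student: When someone quotes "the barrier" for this cycloaddition, which number do they mean?

Tutor: Start with the structures. The azide `[N-:5]=[N+:4]=[N:2]c1ccc([N+](=O)[O-])cc1` carries its three nitrogens on a benzene ring, with a nitro group at the opposite ring position. N2 is the nitrogen bonded to the ring, N4 sits in the middle and N5 is the free end. The alkene `[CH2:3]=[CH:6]COC` has an unsubstituted methylene end, C3, and an inner carbon, C6, which bears the methoxymethyl arm. The N2-C6 bond forms and the N5-C3 bond forms, so a five-membered ring closes, and the product is `COC[C@H]1CN=NN1c1ccc([N+](=O)[O-])cc1`.

A forecaster who saw only the structures reasoned that the nitro group would pull electron density out of the azide. It thought that the ether arm would feed the alkene only weakly, so that the barrier should fall a little below that of a plain aryl azide with a simple alkene. For the reaction energy the forecaster argued that two new single bonds would replace two pi bonds, and it expected the nitro group to matter little there.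

Now the convention: unless something else is named, an energy here is an electronic energy at ωB97M-V/def2-TZVP on geometries from B3LYP-D3(BJ)/def2-SVP in the gas phase, and a barrier is counted from the separated molecules. For the saddle point the calculation gives a barrier in electronic energy above the separated molecules at ωB97M-V/def2-TZVP//B3LYP-D3(BJ)/def2-SVP in the gas phase that comes to 16.1 kcal/mol. On the height of that climb, the blind forecast of 21.0 kcal/mol for the barrier in electronic energy above the separated molecules at ωB97M-V/def2-TZVP//B3LYP-D3(BJ)/def2-SVP in the gas phase was 4.9 kcal/mol too high. The blind forecast of -30.0 kcal/mol for the reaction energy in electronic energy between the separate, relaxed molecules of the two sides at ωB97M-V/def2-TZVP//B3LYP-D3(BJ)/def2-SVP in the gas phase was 3.0 kcal/mol too high.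

Next, the kind of energy. Zero-point energy is the vibrational energy that a molecule keeps even in its lowest state. With it included one obtains a barrier in electronic energy with zero-point energy above the separated molecules at ωB97M-V/def2-TZVP//B3LYP-D3(BJ)/def2-SVP in the gas phase that comes to 17.4 kcal/mol. The enthalpy version is a barrier in enthalpy above the separated molecules at ωB97M-V/def2-TZVP//B3LYP-D3(BJ)/def2-SVP in the gas phase that comes to 16.8 kcal/mol. The free-energy version is a barrier in free energy (harmonic, 1 atm) above the separated molecules at ωB97M-V/def2-TZVP//B3LYP-D3(BJ)/def2-SVP in the gas phase that comes to 30.4 kcal/mol. Treating the low modes differently leads to a barrier in free energy (low modes after Grimme, 1 atm) above the separated molecules at ωB97M-V/def2-TZVP//B3LYP-D3(BJ)/def2-SVP in the gas phase that comes to 31.4 kcal/mol. Changing the standard state of the harmonic value leaves a barrier in free energy (harmonic, 1 M) above the separated molecules at ωB97M-V/def2-TZVP//B3LYP-D3(BJ)/def2-SVP in the gas phase that comes to 28.5 kcal/mol.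

Then the level of theory, with the geometries kept as they are: on the geometries optimised at B3LYP-D3(BJ)/def2-SVP, the saddle point's and those of the minima on both sides, the barrier in electronic energy above the separated molecules in the gas phase comes to 9.5 kcal/mol at B3LYP-D3(BJ)/def2-SVP, 18.6 kcal/mol at M06-2X/def2-TZVP, 9.7 kcal/mol at PBE0-D3(BJ)/def2-SVP, 13.2 kcal/mol at PBE0-D3(BJ)/def2-TZVP and 16.1 kcal/mol at ωB97M-V/def2-TZVP. Against the geometry's own level, set against B3LYP-D3(BJ)/def2-SVP, M06-2X/def2-TZVP//B3LYP-D3(BJ)/def2-SVP raises the barrier, counted from the separated molecules, by 9.1 kcal/mol, both in electronic energy in the gas phase. Likewise, set against B3LYP-D3(BJ)/def2-SVP, PBE0-D3(BJ)/def2-TZVP//B3LYP-D3(BJ)/def2-SVP raises the barrier, counted from the separated molecules, by 3.7 kcal/mol, both in electronic energy in the gas phase.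

The medium comes at the end. Going from the gas phase to a conductor-like polarizable continuum model of toluene at B3LYP-D3(BJ)/def2-SVP, in electronic energy, moves the barrier, counted from the separated molecules, by 0.9 kcal/mol, which counts as about the same. For the other solvent model, going from the gas phase to a conductor-like polarizable continuum model of acetonitrile at B3LYP-D3(BJ)/def2-SVP, in electronic energy, raises the barrier, counted from the separated molecules, by 1.6 kcal/mol.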